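Question: for the ring closure of `C=[C:8]=[C:1](C)/[N:2]=[N:9]\O` to `C=[C:8]1[N:2]2[N:9](O)[C@@:1]12C`, describe how the bonds change along the reaction path, where the transition state lies, and how high the barrier is.

Two bonds have to be made. C1-N9 forms, and N2-C8 forms. No bond is broken outright in the drawn structures. In the reactant, C1 carries a methyl group and is bonded to N2 and to C8. C8 is the middle carbon of the allene unit and keeps its double bond to the terminal methylene end throughout. N2 is doubly bonded to N9, and N9 carries the hydroxyl group. C1-C8 drops to a single bond, and N9-N2 drops to a single bond. The four reacting atoms C1, N2, N9 and C8 make up the ring of the transition state. In the product, C1 and N2 are shared by two fused three-membered rings: one made of C1, N2 and N9, the other of C1, N2 and C8.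

Three things are open. Do the two new bonds close side by side, or one after the other? Where on the path does the transition state lie? How high is the barrier?

Two conventions are needed to follow the path. On the bonds, by bond order is meant the Wiberg bond order in the IAO basis, by charge the IAO charge. On the energies, barriers are counted from the minimum at the reactant end of the path; unless something else is named they are given in electronic energy, in the gas phase, at B3LYP-D3(BJ)/def2-SVP.

The place to look on the way up is the pair of closing contacts, nitrogen N9 toward the methyl-bearing carbon and nitrogen N2 toward the allene's middle carbon. The calculation gives that at 25% of the stretch of the path in which the bonds change the electronic energy at B3LYP-D3(BJ)/def2-SVP in the gas phase is 73.7 kcal/mol above the minimum at the reactant end of the path, with C1-N9 at 1.80 Å (bond order 0.42), N2-C8 at 2.27 Å (0.17).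

Where is the top of the path? According to the calculation, the transition state lies at 44% of the stretch of the path in which the bonds change. The height there comes out as a barrier of 79.5 kcal/mol in electronic energy above the minimum at the reactant end of the path at B3LYP-D3(BJ)/def2-SVP in the gas phase. A single-point energy on the same geometry gives a barrier of 76.5 kcal/mol in electronic energy above the minimum at the reactant end of the path at ωB97M-V/def2-TZVP//B3LYP-D3(BJ)/def2-SVP in the gas phase.

Beyond the top, the same two contacts are the thing to watch again, now on the product side. The calculation gives that at 75% of the stretch of the path in which the bonds change the electronic energy at B3LYP-D3(BJ)/def2-SVP in the gas phase is 61.0 kcal/mol above the minimum at the reactant end of the path, with C1-N9 at 1.49 Å (bond order 0.90), N2-C8 at 1.80 Å (0.78).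

What remains is the sequence of the two closures and the shape of the change as a whole. On the shape, the calculation finds that along the path the bonds change in one stage. As for the sequence, along the path N2-C8 lags behind C1-N9.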